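Exam question: for the reaction `CO[C:8](=[CH2:1])/[CH:2]=[CH:5]/CCC/[CH:7]=[CH:3]/C(F)(F)F>>CO[C:8]1=[CH:2][C@@H:5]2CCC[C@H:7]2[C@H:3](C(F)(F)F)[CH2:1]1`, which bonds change between the labelled atoms, and how high is the barrier of the step?

A methoxy group sits on C8, which also carries the methylene end C1 through a double bond, and a trifluoromethyl group sits on C3.

The step drawn here, read from left to right, is an intramolecular Diels-Alder reaction.

The reactant is one open chain with three carbon-carbon double bonds: between C1 and C8, between C2 and C5, and between C3 and C7. The diene is the four-carbon unit C1, C8, C2, C5, with C8-C2 as the single bond in its middle. Its ends are C1, which bears two hydrogens, and C5, which bears one hydrogen and a chain of three methylene groups. The inner carbons are C8, with the methoxy group, and C2, with one hydrogen. The dienophile is the pair C7 and C3. C7 bears one hydrogen and the far end of the same chain, and C3 bears one hydrogen and the trifluoromethyl group. The chain therefore links C5 to C7 within the one molecule, and the step has no second reactant.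

Two bonds form. C1-C3 forms between the methylene end of the diene and the carbon with the trifluoromethyl group. C5-C7 forms between the two carbons that hold the ends of the chain. C8-C2 rises to a double bond. C1-C8 drops to a single bond, C2-C5 drops to a single bond, and C3-C7 drops to a single bond.

The product holds a new six-membered ring of C1, C3, C7, C5, C2 and C8, and a new five-membered ring of C5, C7 and the three methylene groups; the two rings share C5-C7. Its one carbon-carbon double bond joins C8, still with the methoxy group, to C2, and C3, C5 and C7 are drawn as stereocentres.

Both barriers count from the reactant at its lowest located minimum, at B3LYP-D3(BJ)/def2-SVP, with geometries and harmonic frequencies of that level, as an ideal gas at 298.15 K and 1 atm; in this class one molecule passes through the saddle point. From electronic to Gibbs free energy a barrier adds three changes: zero-point energy, thermal enthalpy, and entropy times minus the temperature. In electronic energy 22.5 kcal/mol, in free energy 27.6 kcal/mol: this reaction's correction comes to +5.1 kcal/mol. By itself the entropy term is +5.7 kcal/mol: on one molecule's way to the saddle point, translation and nearly all rotation stay as they were. Four in five of 338 counted reactions of the class show a correction from +2.8 kcal/mol to +5.1 kcal/mol, median +4.1 kcal/mol; here it lies at the upper end of that range. What to try on a further reaction of the class: add 4.1 kcal/mol, allow a margin of 1.3 kcal/mol; at least four cases in five stayed inside that. Here: 22.5 kcal/mol plus 4.1 kcal/mol makes 26.6 kcal/mol, against 27.6 kcal/mol computed: 1.0 kcal/mol apart, inside the margin.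

How often such an estimate holds was counted on some computed cases of the class; for further cases it may hold less often.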